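`COC(OC)C(C)(C)[c:4]1[n:1][s:5][c:3](=O)[o:2]1>>COC(OC)C(C)(C)[C:4]#[N+:1][S-:5].O=[C:3]=[O:2]`

`CC(C)CC(C)(C)[c:4]1[n:1][s:5][c:3](=O)[o:2]1>>CC(C)CC(C)(C)[C:4]#[N+:1][S-:5].O=[C:3]=[O:2]`

The pair shown is made of two reactions of a single class: each time, from left to right as drawn, a loss of carbon dioxide from a 1,3,4-oxathiazol-2-one to a nitrile sulfide.

The dimethoxymethyl member and the isobutyl member have the same ring on the left-hand side: a single molecule with a five-membered ring of two carbons, a nitrogen, a sulfur and an oxygen, and a carbonyl oxygen on one of the ring carbons. The right-hand side of each reaction holds two separate molecules, carbon dioxide and a nitrile sulfide. Around the ring the atoms run C4, N1, S5, C3, O2 and back to C4. In both reactions C4-O2 and S5-C3 are gone on the right-hand side, and no ring remains. C3, O2 and the carbonyl oxygen make up the carbon dioxide, in which C3-O2 is drawn as a double bond. C4, N1 and S5 form an open chain, in which C4-N1 is drawn as a triple bond, with a positive formal charge on N1 and a negative one on S5. The one changed group is the dimethoxymethyl group, a carbon with two methoxy groups and a hydrogen, in the dimethoxymethyl member, and the isobutyl group in the isobutyl member. On each side it is attached to the carbon next to C4, which also carries two methyl groups, so the attached carbon of the group stands two bonds from C4.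

One definition serves both members: right-hand side less left-hand side, taken between the separate, relaxed molecules of the two sides; lower means more negative or less positive, and a lower member is named only where the two differ by more than 1.0 kcal/mol; only the level changes; the reaction energies stay electronic and in the gas phase; structures are not part of the comparison: reactants and products are those optimised at B3LYP-D3(BJ)/def2-SVP for both levels. At B3LYP-D3(BJ)/def2-SVP the dimethoxymethyl member shows a reaction energy of 15.2 kcal/mol, the isobutyl member one of 16.5 kcal/mol, so that the dimethoxymethyl member lies 1.3 kcal/mol lower. The dimethoxymethyl member has a reaction energy of 11.8 kcal/mol at B3LYP-D3(BJ)/def2-TZVP, the isobutyl member one of 12.6 kcal/mol; neither is named as the lower, since 0.8 kcal/mol is too close to call. The difference, the isobutyl member's reaction energy less the dimethoxymethyl member's, is what a formal exchange would cost or give: the isobutyl member's reaction forwards together with the dimethoxymethyl member's backwards. From B3LYP-D3(BJ)/def2-SVP to B3LYP-D3(BJ)/def2-TZVP, -3.4 kcal/mol is the shift of the dimethoxymethyl member's reaction energy and -3.9 kcal/mol that of the isobutyl member's: the difference goes from +1.3 kcal/mol to +0.8 kcal/mol, a change of 0.5 kcal/mol. For this class the count runs over 189 pairs, which draw on 157 reactions: a pair's difference changes by a median of 0.1 kcal/mol, against 3.0 kcal/mol for a reaction energy alone, both as sizes; in eight pairs out of ten the change is 0.2 kcal/mol or less; of 50 pairs with a lower member at B3LYP-D3(BJ)/def2-SVP, that member is still the lower at B3LYP-D3(BJ)/def2-TZVP in 42, the other one in none, and the call is too close in 8; the pairs counted for the class include this pair. For a pair of the class that was not counted, carry the difference at B3LYP-D3(BJ)/def2-SVP over unchanged; eight times out of ten the difference at B3LYP-D3(BJ)/def2-TZVP lies within 0.2 kcal/mol of that; of the 50 ranked pairs the ranking survives in 42; one reaction energy alone shifts by 3.0 kcal/mol in the median, at least double the 0.1 kcal/mol of a difference; whether either level is right in itself, these counts do not say. Held against that rule, this pair's difference changes by 0.5 kcal/mol, outside the rule's 0.2 kcal/mol; and a ranking is possible at B3LYP-D3(BJ)/def2-SVP (the dimethoxymethyl member lower) but not at B3LYP-D3(BJ)/def2-TZVP.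

How often such an estimate holds was counted on some computed cases of the class; for further cases it may hold less often.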